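`N#Cc1ccc(/[CH:4]=[CH:5]/[CH2:1][O:7][C:9]#[N:6])cc1`

Bonds to make and break: N6-C4 forms and O7-C1 breaks, and those are the two connections that change. The rest of the reacting chain rebalances its bond orders in the same step: C1-C5 rises to a double bond, C5-C4 drops to a single bond, C9-O7 rises to a double bond, and N6-C9 goes from the triple bond of the reactant to a double bond.

Reactant, plain: `N#COC/C=C/c1ccc(C#N)cc1`. With labels: `N#Cc1ccc(/[CH:4]=[CH:5]/[CH2:1][O:7][C:9]#[N:6])cc1`. Walking along the chain, C1 is a methylene carbon bonded to C5 and O7. C5 carries one hydrogen and is double-bonded to C4. C4 carries one hydrogen and a para-cyanophenyl group, a benzene ring of six carbons with its cyano group opposite the point of attachment. On the other side, O7 links C1 to C9, and C9 is triple-bonded to N6, so the chain ends in a cyano unit sitting on oxygen. Neither the benzene ring nor its cyano group carries a reacting label.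

Going round the reacting atoms: C4, C5, C1, O7, C9, N6, then back to C4 through the new bond. At the transition state these make a ring of six atoms.

Product, with labels: `N#Cc1ccc([C@@H:4]([N:6]=[C:9]=[O:7])[CH:5]=[CH2:1])cc1`. The para-cyanophenyl group is still on C4, and its cyano group is still opposite the attachment point. C4 is now a saturated carbon with four different groups: hydrogen, the aryl ring, N6 and C5, and it is drawn with one defined configuration. C5 and C1 form a vinyl group with a methylene end, attached to C4. N6, C9 and O7 form a chain joined by two double bonds, held to C4 through nitrogen, with O7 at the free end.

46 reactions that we have computed ourselves make up a card of this reaction's class: each, as drawn, a [3,3]-sigmatropic rearrangement of an allylic cyanate or thiocyanate to an isocyanate or isothiocyanate, each with a path that joins its two ends; all of them vary in the (E) group on the end carbon of the allyl part of the cyanate. At ωB97M-V/def2-TZVP//B3LYP-D3(BJ)/def2-SVP in the gas phase, all energies are electronic; a barrier counts from the minimum at the reactant end of the path. The card's barriers have a median of 18.0 kcal/mol; eight of ten lie between 13.1 kcal/mol and 19.0 kcal/mol. Tried on its own members, each left out in turn, the median of the others misses the calculated barrier by 1.6 kcal/mol on the mean; 76% of these estimates lie within two kcal/mol. Made without this reaction, the estimate is 18.0 kcal/mol. The barrier from the calculation itself is 18.5 kcal/mol. That lies inside the span of the card's middle eight tenths. The estimate is 0.5 kcal/mol too low; this miss is smaller than the card's mean error, 1.6 kcal/mol. At the saddle point, for N6-C4 eight of ten of the card's reactions have 2.42 Å to 2.59 Å, the card estimates 2.49 Å, and the calculation gives 2.48 Å; for O7-C1 eight of ten of the card's reactions have 2.03 Å to 2.10 Å, the card estimates 2.06 Å, and the calculation gives 2.09 Å. Judged by how far the bond changes have come, the transition state is central.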